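Bonds to keep track of in `FC[C:5](CF)=[O+:9][O-:3].[OH2:4]>>FC[C:5](CF)([O:9][OH:3])[OH:4]`: C5-O4 forms, O3-H4 forms, O4-H4 breaks.

The step drawn here, read from left to right, is a gas-phase addition of the O-H bond of a single water or alcohol molecule across a carbonyl oxide.

Going through the left side atom by atom. The carbonyl oxide is `[O-:3][O+:9]=[C:5](CF)CF`. Its central carbon, C5, carries a double bond to O9, and O9 carries O3 through a single link. The formal charges as drawn are plus on O9 and minus on O3. O3 is terminal, with O9 as its one neighbour. C5 has three neighbours here: O9 and two methylene carbons. C5 bears no hydrogen of its own. Each of those methylene carbons bears one fluorine, which gives two fluoromethyl groups directly on C5. The fluorines sit on the carbons next to C5, and neither stands on C5 itself. The two groups are drawn alike, so both carbon substituents on C5 are the same.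

The other molecule is water, `[OH2:4]`. Its oxygen, O4, holds H4 and a second hydrogen. That second hydrogen stays on O4 all the way across the drawing.

Now the right side, `[OH:3][O:9][C:5]([OH:4])(CF)CF`. O4 sits on C5 and keeps its second hydrogen, which makes a hydroxyl group on C5. H4 has moved from O4 to O3, so the formerly terminal oxygen now ends in a hydrogen. O9 and O3 are still linked to each other, and as a unit they form a hydroperoxy group on C5. C5-O9 drops to a single bond. C5 ends with four neighbours: O4, O9 and the two methylene carbons. Both formal charges are gone, and the product is drawn neutral.

The bookkeeping: two bonds form and one breaks, and C5-O9 counts in neither group. The same water molecule supplies both O4 and H4, and all of this is drawn as a single step, with O4 ending up on C5 and the former H4 on O3. The two fluoromethyl groups come through unchanged as drawn.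

How high is the saddle point, and how far have C5-O4, O3-H4 and O4-H4 come there?

At B3LYP-D3(BJ)/def2-SVP in the gas phase: electronic energies, counted from the complex of the two partners; a bond's progress is the share made of its change in Wiberg bond order between the path's two ends. The step has a barrier of 6.7 kcal/mol and a reaction energy of -36.8 kcal/mol. The saddle point has C5-O4 at 1.99 Å (bond order 0.34), O3-H4 at 1.51 Å (bond order 0.25) and O4-H4 at 1.06 Å (bond order 0.63). At the saddle point the three forming and breaking bonds have come 25% of their way on the mean; its class, 79 steps computed alike, has a median of 27%, with eight of ten from 20% to 32%: this step lies inside that span. These steps split at their median reaction energy, -31.0 kcal/mol: the more downhill half has its saddle points at a median of 23%, the other half at 29%: in this class the bonds have come less far at the saddle points of the more downhill steps; this step is of the more downhill half. Three classes computed alike, in the order of their median reaction energies, each with that median and with the median of how far the bonds have come at its saddle points: a 1,3-dipolar cycloaddition of an azomethine imine to an alkyne, 58 steps: -58.4 kcal/mol, 24%; this step's class, 79 steps: -31.0 kcal/mol, 27%; a retro-Diels-Alder loss of an alkene from a bicyclooctadiene to an arene, 125 steps: -4.9 kcal/mol, 51%. In this step's class the bonds have come within 7 points of the class's median in eight of ten or more of the steps: so much to allow for on a next step of the class; less far the more downhill that next step is.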